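A: Start with what the forecaster had on the desk. It saw the reactant `[H]/N=[CH:9]\[C:6](=C)[CH:5](O)[O:4]C`, the two products `C=C=CO` and `[H]/N=C\OC`, the list of bonds that change, and the method. It saw no energy, no length and no bond order from the calculation.

B: Then read me the structures. Which atoms are involved?

A: Four of them. O4 is the oxygen of the methoxy group and sits on C5, which also carries the hydroxyl group. C5 is joined to C6, and C6 bears both the terminal methylene and the imine carbon C9. The labelled reaction is `[H]/N=[CH:9]\[C:6](=C)[CH:5](O)[O:4]C>>C=[C:6]=[CH:5]O.[H]/N=[CH:9]\[O:4]C`.

B: So the methoxy oxygen changes partners.

A: Yes. C9-O4 forms, C6-C9 breaks and C5-O4 breaks. In the drawn product C5-C6 rises to a double bond, next to the methylene double bond that C6 already has. The reacting atoms close a ring of four atoms at the transition state.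

B: How did the forecaster get from there to a barrier?

A: The forecaster reasoned that a four-centre exchange of this kind is disfavoured by its orbitals and should cost a good deal. It also thought that polar partners would soften the cost. To the forecaster the imine carbon was an acceptor and the ether oxygen a donor. It reasoned that the hydroxyl group on C5 could steady positive charge as the methoxy oxygen leaves. It expected the methylene on C6 to let the developing double bond join a cumulated system. From this the forecaster concluded that the barrier should lie beneath that of a purely hydrocarbon case.

B: And the two breaking bonds?

A: Both were expected to be stretched but still in contact, since the forecaster thought that the new bond to oxygen would have to be advanced enough to pay for two cleavages. The forecaster judged the cleavage at C5 to be the assisted one, so it expected that bond to be the shorter of the two at the saddle point.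

B: Its position along the path?

A: The forecaster assumed products and reactant of similar energy, with making and breaking in concert, and so expected a transition state in the middle of the path.

B: Good. Now the geometry. What does C6-C9 look like?

A: The optimised structures show a C6-C9 distance of 1.49 Å at the reactant end of the path and a C6-C9 distance of 1.59 Å at the transition state. On that carbon-carbon distance, the forecast of 2.15 Å for C6-C9 is 0.56 Å longer than the calculated value.

B: And the bond from C5 to the methoxy oxygen?

A: It starts from a C5-O4 distance of 1.40 Å at the reactant end of the path, and the saddle point has a C5-O4 distance of 2.14 Å at the transition state. The forecast of 2.05 Å for C5-O4 is 0.09 Å shorter than the calculated value and counts as a hit. But the guess that C5-O4 would be the shorter of the two breaking bonds at the saddle point does not hold.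

B: What of the new bond?

A: In the computed saddle point there is a C9-O4 distance of 1.60 Å, against a C9-O4 distance of 1.37 Å at the product end of the path.

B: Lengths are one gauge. How far have the bonds come in bond order?

A: A convention comes with that: bond orders are Wiberg bond orders in the IAO basis and charges are IAO charges, at B3LYP-D3(BJ)/def2-SVP. For the oxygen's old and new partners, C5-O4 stands at 73% of its change in bond order at the transition state, and C9-O4 stands at 63% of its change in bond order. For the carbon-carbon bond, C6-C9 stands at 21% of its change in bond order.

B: What does the sequence along the path say about that bond?

A: Along the path C5-O4 changes before C6-C9, and along the path C9-O4 changes before C6-C9. As for the stages, the path has a single stage.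

B: Where does that put the saddle point overall?

A: The three forming and breaking bonds have made 52% of their change in bond order on average at the transition state. As to position, the blind forecast that the transition state would be central holds: the transition state is central.

B: That leaves the energies. Under which convention?

A: Throughout, the level is ωB97M-V/def2-TZVP//B3LYP-D3(BJ)/def2-SVP in the gas phase and the energies are given in electronic energy, unless something else is named; a barrier is counted from the minimum at the reactant end of the path. From end to end the calculation gives a reaction energy of 27.9 kcal/mol in electronic energy between the minima at the two ends of the path at ωB97M-V/def2-TZVP//B3LYP-D3(BJ)/def2-SVP in the gas phase. At this level and between these minima, the step is more uphill than the forecaster assumed.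

B: And the height of the climb?

A: The four-membered saddle point stands for a 78.1 kcal/mol barrier in electronic energy above the minimum at the reactant end of the path at ωB97M-V/def2-TZVP//B3LYP-D3(BJ)/def2-SVP in the gas phase. For this quantity, the blind forecast of 48.0 kcal/mol for the barrier in electronic energy above the minimum at the reactant end of the path at ωB97M-V/def2-TZVP//B3LYP-D3(BJ)/def2-SVP in the gas phase lies 30.1 kcal/mol under the calculated value.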